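`C[c:5]1[n:6][n:4](-c2c(F)c(F)c(F)c(F)c2F)[c:8](=O)[o:3]1`

The bonds that have to break are C5-O3 and N4-C8, as drawn in `C[c:5]1[n:6][n:4](-c2c(F)c(F)c(F)c(F)c2F)[c:8](=O)[o:3]1>>C[C:5]#[N+:6][N-:4]c1c(F)c(F)c(F)c(F)c1F.O=[C:8]=[O:3]`. As drawn, from left to right, this step is a loss of carbon dioxide from a 1,3,4-oxadiazol-2(3H)-one to a nitrile imine. The reactant `C[c:5]1[n:6][n:4](-c2c(F)c(F)c(F)c(F)c2F)[c:8](=O)[o:3]1` is a five-membered ring of the atoms O3, C5, N6, N4 and C8. The ring oxygen O3 is bonded to C5 and C8, and the two ring nitrogens, N4 and N6, are bonded to each other. C5 carries a methyl group. C8 is a carbonyl carbon with an oxygen outside the ring. N4 carries a pentafluorophenyl group, bonded through one carbon of a six-membered ring whose other five carbons each bear a fluorine. N6 carries no substituent. Cutting C5-O3 and N4-C8 divides the ring into two fragments. One fragment, the chain of C5, N6 and N4, is the nitrile imine `C[C:5]#[N+:6][N-:4]c1c(F)c(F)c(F)c(F)c1F`. In it, C5 and N6 are joined by a triple bond, N6 bears a formal positive charge and N4 bears a formal negative charge. N4 has two neighbours, N6 and the carbon of the pentafluorophenyl group. The other fragment, made up of C8, O3 and the former carbonyl oxygen, is carbon dioxide `O=[C:8]=[O:3]`, in which C8 has a double bond to each oxygen. All barriers rest on electronic energies from B3LYP-D3(BJ)/def2-SVP; as its zero a barrier has the reactant at its lowest located minimum; nothing was optimised in a solvent model: the gas-phase geometries are kept, and the energy in such a model is computed on them as they are. The barrier of this step is 47.3 kcal/mol in a conductor-like polarizable continuum model of acetonitrile, 47.5 kcal/mol in the SMD (solvation model based on density) continuum model of acetonitrile; that makes a shift of +0.2 kcal/mol. Taking the 111 counted steps of the class together, the same change of model shifts the barrier by +0.5 kcal/mol in the median, and by +0.2 kcal/mol to +0.8 kcal/mol in eight of ten; this step is one of the counted; it lies at the lower edge of that span. With a further step of the class in view, the estimate of the barrier in the SMD model of acetonitrile is the value in the conductor-like model of acetonitrile plus 0.5 kcal/mol, plus or minus 0.3 kcal/mol, the farthest that the span runs from its median; the margin is as wide as the shift scatters in the class and says nothing of a model's accuracy; at 0.3 kcal/mol the margin is over half of the median's 0.5 kcal/mol: the rule says which way the barrier shifts rather than how far. With this step's own numbers the rule reads 47.3 kcal/mol plus 0.5 kcal/mol, or 47.8 kcal/mol, and the calculation in the SMD model of acetonitrile has 47.5 kcal/mol, a distance of 0.3 kcal/mol, inside the margin; had nothing been added, only 0.2 kcal/mol would lie between the two: this step is served better without the rule.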